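Which bonds have to be made, and which broken, in `O=[C:9]=[C:4](Cl)Cl.CC(=O)N(C)[C:8]#[C:6]C(F)(F)F>>CC(=O)N(C)[C:8]1=[C:6](C(F)(F)F)[C:4](Cl)(Cl)[C:9]1=O`?

As drawn, from left to right, this step is a [2+2] cycloaddition of a ketene with an alkyne to a cyclobutenone.

Two bonds form, C4-C6 and C9-C8, and no drawn connection between atoms breaks outright. C4-C9 drops to a single bond. C8-C6 is drawn as a triple bond on the left and as a double bond on the right.

What are the two molecules on the left? One is the ketene, a chain of three heavy atoms in a row: oxygen, C9 and C4, joined by two double bonds. C9 is the central carbon of that chain and carries no further atom. C4 is its end carbon and carries two chlorine atoms.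

The other is the alkyne, with C8 and C6 as its two triple-bonded carbons. C8 carries an amide nitrogen, and that nitrogen also bears a methyl group and an acetyl group. C6 carries a trifluoromethyl group.

What stands on the right? There is one molecule, a four-membered carbocycle whose ring atoms run C8, C6, C4, C9 and back to C8. C9 is now a ring ketone carbon, with C4 and C8 as its neighbours. C4 has four single bonds, two to its chlorine atoms and two to the ring. The carbon with the amide nitrogen stands next to the ketone carbon, and the carbon with the trifluoromethyl group stands next to the dichlorinated carbon.

All energies are electronic energies in the gas phase; one set of geometries, optimised at B3LYP-D3(BJ)/def2-SVP, serves both levels; each reaction energy is taken between the separate, relaxed molecules of the two sides. For this step the calculation gives a reaction energy of -53.9 kcal/mol at M06-2X/def2-TZVP and of -58.1 kcal/mol at ωB97M-V/def2-TZVP, a shift of -4.2 kcal/mol. For this class (108 counted steps), the shift has its median at -3.8 kcal/mol; -4.7 kcal/mol to -2.8 kcal/mol holds eight of ten; among those counted, this step lies inside that span. Given a further step of the class, take 3.8 kcal/mol off its reaction energy at M06-2X/def2-TZVP to estimate the one at ωB97M-V/def2-TZVP, usually to within 1.0 kcal/mol (how far that span reaches from its median); the margin tells how well the one level can stand in for the other in this class, not how accurate either is. For this step the rule yields -53.9 kcal/mol less 3.8 kcal/mol, that is -57.7 kcal/mol; the calculation at ωB97M-V/def2-TZVP has -58.1 kcal/mol, a gap of 0.4 kcal/mol, inside the margin; if the 3.8 kcal/mol is left out, the gap comes to 4.2 kcal/mol.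

How often such an estimate holds was counted on some computed cases of the class; for further cases it may hold less often.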